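`C=CC[N:5]=[N+:3]=[N-:4].Fc1ccccc1[C:1]#[CH:2]>>C=CC[n:5]1[n:3][n:4][c:1](-c2ccccc2F)[cH:2]1`

`COC[N:5]=[N+:3]=[N-:4].Fc1ccccc1[C:1]#[CH:2]>>COC[n:5]1[n:3][n:4][c:1](-c2ccccc2F)[cH:2]1`

The two reactions shown share their class: either one, taken from left to right as drawn, is a 1,3-dipolar cycloaddition of an azide to an alkyne.

Same in both: one left-hand molecule is the terminal alkyne, with C1 carrying a phenyl ring that has fluorine ortho to the alkyne, and C2 carrying hydrogen. The other left-hand molecule is an organic azide, the chain N5, N3, N4, with the carbon substituent on N5, N3 in the middle and N4 at the free end. N3 has the formal plus charge, N4 the formal minus charge. The right-hand side of each reaction is one molecule, a five-membered ring of N5, N3, N4, C1 and C2, with the formal charges gone.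

The new bonds are the same two in both reactions: N5-C2 forms and N4-C1 forms. So the substituted azide end is bonded to the hydrogen-bearing alkyne carbon, and the free azide end to the aryl-bearing one. No pair of atoms bonded on the left comes apart on the right. What is gone is the open azide chain and the carbon-carbon triple bond as drawn; their atoms are now ring members.

The one changed group is the substituent on N5: allyl in the allyl member, methoxymethyl in the methoxymethyl member. On both sides it sits directly on N5, an atom that gains a new bond. In each member the atom attached to N5 is a methylene carbon. Beyond that carbon, the allyl member has its carbon-carbon double bond and the methoxymethyl member its ether oxygen with a methyl group, both further off from the atoms whose bonds change.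

The structures of reactants and products were optimised once, in the gas phase, and both media use them; which member has the lower, that is the more negative, reaction energy is said only for differences above 1.0 kcal/mol; only the medium changes; the reaction energies stay electronic and at B3LYP-D3(BJ)/def2-SVP; for both members the reaction energy is taken between the separate, relaxed molecules of the two sides, right-hand side less left-hand side.

The reaction energies in the gas phase are -78.2 kcal/mol (the allyl member) and -77.5 kcal/mol (the methoxymethyl member); neither is named as the lower, since 0.7 kcal/mol is too close to call.

In a conductor-like polarizable continuum model of acetonitrile the reaction energy of the allyl member is -78.9 kcal/mol and that of the methoxymethyl member -77.5 kcal/mol; the difference comes to 1.4 kcal/mol, and the lower value belongs to the allyl member.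

On paper, the methoxymethyl member's reaction forwards and the allyl member's backwards add up to an exchange, whose energy is the methoxymethyl member's reaction energy less the allyl member's.

As the medium changes, the allyl member's reaction energy shifts by -0.7 kcal/mol, the methoxymethyl member's by 0.0 kcal/mol; with its sign, the difference is +0.7 kcal/mol before and +1.4 kcal/mol after the change, 0.7 kcal/mol apart.

Within the class (420 counted pairs from 327 reactions), one reaction energy shifts by 1.2 kcal/mol and a pair's difference by 0.4 kcal/mol (median sizes); in eight pairs out of ten the difference changes by 1.0 kcal/mol at most; for the 264 pairs that can be ranked in the gas phase, the ranking in the conductor-like model of acetonitrile is the same in 215, reversed in 1 and too close to call in 48; the pairs counted for the class include this pair.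

On a further pair from this class, the difference in the gas phase serves as the estimate in the conductor-like model of acetonitrile, to within 1.0 kcal/mol eight times out of ten; of the 264 ranked pairs the ranking survives in 215; single reaction energies are shifted at least twice as much, 1.2 kcal/mol against 0.4 kcal/mol in the median; the counts compare one setting with the other and give no verdict on the continuum model.

In this pair the difference changes by 0.7 kcal/mol, within the rule's 1.0 kcal/mol; the call is too close in the gas phase; in the conductor-like model of acetonitrile the lower reaction energy belongs to the allyl member.

How often such an estimate holds was counted on some computed cases of the class; for further cases it may hold less often.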